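How far does the computed barrier of the step `Fc1cccc([C:6]#[N+:8][O-:3])c1.C[C:9]#[C:2]C(F)(F)F>>C[c:9]1[c:6](-c2cccc(F)c2)[n:8][o:3][c:2]1C(F)(F)F` differ from level to level of theory when the structures stay those of one optimisation?

The ring in which the bonds change is the ring of the reacting atoms at the saddle point: five atoms, C6, N8, O3, C2 and C9. As drawn, from left to right, this step is a 1,3-dipolar cycloaddition of a nitrile oxide to an alkyne. In `[O-:3][N+:8]#[C:6]c1cccc(F)c1`, C6 carries the fluorophenyl ring and has a triple bond to N8, and N8 carries O3, with a positive formal charge on N8 and a negative one on O3. In `C[C:9]#[C:2]C(F)(F)F`, C9 carries the methyl group, C2 carries the trifluoromethyl group, and these two carbons share a triple bond. Reading across to `C[c:9]1[c:6](-c2cccc(F)c2)[n:8][o:3][c:2]1C(F)(F)F`, two bonds form: C6-C9 and O3-C2. O3 ends up on the carbon that bears the trifluoromethyl group, and C6 on the carbon that bears the methyl group. The drawn product carries no formal charges.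

The saddle point and the minima on both sides were optimised at B3LYP-D3(BJ)/def2-SVP, in gas phase. Every other level named here is a single point on those structures. What does going from the geometry's own level to each of the others do to the barrier? How high is the barrier at each level, and what reaction energy belongs to each? Unless something else is named, an energy here is an electronic energy at B3LYP-D3(BJ)/def2-SVP in the gas phase and a barrier is counted from the separated molecules.

Start with the dispersion term, the one difference between B3LYP/def2-SVP and the geometry's own level: at B3LYP-D3(BJ)/def2-SVP, in electronic energy, the D3(BJ) dispersion term lowers the barrier, counted from the separated molecules, by 7.5 kcal/mol. The next change concerns the basis set alone: with B3LYP-D3(BJ)/def2-SVP as the reference, B3LYP-D3(BJ)/def2-TZVP//B3LYP-D3(BJ)/def2-SVP gives a barrier, counted from the separated molecules, that is 2.8 kcal/mol higher, in electronic energy in the gas phase. Two other functionals come next, each with that same basis set. For the first of them, with B3LYP-D3(BJ)/def2-SVP as the reference, M06-2X/def2-TZVP//B3LYP-D3(BJ)/def2-SVP gives a barrier, counted from the separated molecules, that is 6.9 kcal/mol higher, in electronic energy in the gas phase. For the second, with B3LYP-D3(BJ)/def2-SVP as the reference, ωB97M-V/def2-TZVP//B3LYP-D3(BJ)/def2-SVP gives a barrier, counted from the separated molecules, that is 3.3 kcal/mol higher, in electronic energy in the gas phase.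

Now the barriers themselves, in the same order of levels, with the geometry's own level at the head. Keeping the structures of the saddle point and of the minima on both sides as B3LYP-D3(BJ)/def2-SVP gave them, the barrier in electronic energy above the separated molecules in the gas phase is 12.2 kcal/mol at B3LYP-D3(BJ)/def2-SVP, 19.7 kcal/mol at B3LYP/def2-SVP, 15.0 kcal/mol at B3LYP-D3(BJ)/def2-TZVP, 19.1 kcal/mol at M06-2X/def2-TZVP and 15.5 kcal/mol at ωB97M-V/def2-TZVP.

The remaining question concerns the two ends of the path: what energy separates the relaxed reactants from the relaxed product at each level? The geometry's own level gives a -77.4 kcal/mol reaction energy at B3LYP-D3(BJ)/def2-SVP in the gas phase, in electronic energy, between the separate, relaxed molecules of the two sides. Next in the order comes a -69.7 kcal/mol reaction energy at B3LYP/def2-SVP//B3LYP-D3(BJ)/def2-SVP in the gas phase, in electronic energy, between the separate, relaxed molecules of the two sides, and with the change of basis set the calculation has a -70.6 kcal/mol reaction energy at B3LYP-D3(BJ)/def2-TZVP//B3LYP-D3(BJ)/def2-SVP in the gas phase, in electronic energy, between the separate, relaxed molecules of the two sides. The two other functionals give a -76.3 kcal/mol reaction energy at M06-2X/def2-TZVP//B3LYP-D3(BJ)/def2-SVP in the gas phase, in electronic energy, between the separate, relaxed molecules of the two sides and a -81.4 kcal/mol reaction energy at ωB97M-V/def2-TZVP//B3LYP-D3(BJ)/def2-SVP in the gas phase, in electronic energy, between the separate, relaxed molecules of the two sides.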